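As drawn, the reactant `C=[CH:5][O:7]/[N:1]=[N:4]/N` is a chain. A terminal methylene carbon is doubly bonded to C5, and C5 is singly bonded to O7. O7 is joined to N1, N1 is doubly bonded to N4, and N4 carries an amino group. In the product `C=[CH:5][N:4](N)[N:1]=[O:7]` the vinyl group sits on N4, which keeps its amino group, and N1 is drawn with a double bond to O7. Read from the two drawings, C5-N4 forms and C5-O7 breaks. O7-N1 rises to a double bond, and N1-N4 drops to a single bond. The vinyl carbon thus moves from one end of a chain of three heteroatoms to the other, and the reacting atoms C5, O7, N1 and N4 form a ring of four atoms at the transition state.

What would one expect from these structures alone? A forecaster who saw no computed number reasoned that a small cyclic transition state of this kind should be costly. It reasoned that a lone pair on N4 could attack C5 from the side while O7 departs with the electrons of its old bond, and that this should ease the shift. The forecaster argued that the amino group should make N4 the stronger nucleophile. It thought that a vinyl carbon should be a poor site for such a substitution, so that the cost would stay considerable. Since the nitrogen was pictured as the attacking partner, the forecaster expected the new bond to carbon to change ahead of the old one. The forecaster judged that the two ends of the path should differ little in energy, so that the transition state would be central. One tight cycle, it reasoned, should mean a path in a single stage.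

Two conventions are needed to follow the path. For the energies, the level is B3LYP-D3(BJ)/def2-SVP in the gas phase and the energies are given in electronic energy, unless something else is named; a barrier is counted from the minimum at the reactant end of the path. For the electronic description, the charges are IAO charges and the bond orders are of Wiberg's kind, in the IAO basis.

The place to look on the reactant side of the summit is the vinyl carbon between its two heteroatom partners: 26% into the stretch of the path in which the bonds change, the electronic energy at B3LYP-D3(BJ)/def2-SVP in the gas phase stands at 43.8 kcal/mol above the minimum at the reactant end of the path; C5-N4 is 1.94 Å long (bond order 0.30), C5-O7 is 1.69 Å long (0.71). The summit itself is the next matter, and the calculation places there a barrier of 49.5 kcal/mol in electronic energy above the minimum at the reactant end of the path at B3LYP-D3(BJ)/def2-SVP in the gas phase. A single-point evaluation on the same geometries yields a barrier of 50.6 kcal/mol in electronic energy above the minimum at the reactant end of the path at ωB97M-V/def2-TZVP//B3LYP-D3(BJ)/def2-SVP in the gas phase. The blind forecast of 38.0 kcal/mol for the barrier in electronic energy above the minimum at the reactant end of the path at B3LYP-D3(BJ)/def2-SVP in the gas phase came out 11.5 kcal/mol too low.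

Where on the path does this summit lie? The transition state comes at 38% of the stretch of the path in which the bonds change. On its character, the blind forecast that the transition state would be central holds: judged by how far the bond changes have come, the transition state is central.

Beyond the summit the same two distances at C5 are again what to look at: 50% into the stretch of the path in which the bonds change, the electronic energy at B3LYP-D3(BJ)/def2-SVP in the gas phase stands at 43.9 kcal/mol above the minimum at the reactant end of the path; C5-N4 is 1.73 Å long (bond order 0.72), C5-O7 is 1.96 Å long (0.28).

Two questions remain, the shape of the path and the sequence of the two bonds at C5. Concerning the shape, the blind forecast that the path would run in one stage holds: along the path the bonds change in one stage. For the sequence, the calculation locates a midpoint for each bond: C5-N4 reaches half of its change at 40% of the stretch of the path in which the bonds change, and C5-O7 reaches half of its change at 37% of that stretch. The blind forecast that C5-N4 would change before C5-O7 along the path stays open: the calculation does not settle it.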